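Which bonds have to be made and which broken in this step: `Br[C:5]#[N+:1][O-:3].COC(=O)[C:4]1=[CH:9]C(=O)C=CC1=O>>COC(=O)[C@:4]12C(=O)C=CC(=O)[C@H:9]1[O:3][N:1]=[C:5]2Br`?

The step drawn here, read from left to right, is a 1,3-dipolar cycloaddition of a nitrile oxide to an alkene.

Read the two sides and you find two bonds that the left side lacks: C5-C4 and O3-C9. What is gone? No pair of bonded atoms comes apart anywhere in the drawing; the change lies in the multiple bonds. C4-C9, a double bond in the ring, drops to a single bond, and C5-N1, a triple bond on the left, drops to a double bond.

What are the two molecules on the left? The first is bromonitrile oxide: bromine sits on C5, C5 is triply bonded to N1, and N1 is bonded to O3, with a formal positive charge on N1 and a formal negative charge on O3. Its partner is a quinone, a six-membered ring with two ketone carbonyl groups. A methyl ester group sits on C4, and C9 bears a hydrogen. Each of these two ring atoms also has a carbonyl carbon as a neighbour.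

And on the right? You have one molecule with no formal charges, in which two rings share C4-C9: the six-membered ring and a five-membered ring running C4, C5, N1, O3, C9. What sits at the reacting atoms now? C4 has four carbon neighbours, C9 carries O3 and its hydrogen, and C5 bears the bromine. The drawing gives a defined configuration at both C4 and C9.

The two levels differ in how the energy is computed, not in the structures: the geometries are those of B3LYP-D3(BJ)/def2-SVP; by reaction energy is meant the difference between the separate, relaxed molecules of the two sides; electronic energies in the gas phase are used throughout.

From B3LYP-D3(BJ)/def2-SVP to ωB97M-V/def2-TZVP this step's reaction energy goes from -40.3 kcal/mol to -48.3 kcal/mol: the reaction energy shifts by -8.0 kcal/mol.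

For this class (1,539 counted steps), the median shift is -7.2 kcal/mol, with eight of ten between -9.6 kcal/mol and -5.8 kcal/mol; this step, one of those counted, lies inside that span.

On a further step of the class, the reaction energy at ωB97M-V/def2-TZVP is estimated as the one at B3LYP-D3(BJ)/def2-SVP less 7.2 kcal/mol, give or take 2.4 kcal/mol, as far as that span reaches from the median; the margin tells how well the one level can stand in for the other in this class, not how accurate either is.

For this step the rule yields -40.3 kcal/mol less 7.2 kcal/mol, that is -47.5 kcal/mol, against -48.3 kcal/mol at ωB97M-V/def2-TZVP, 0.8 kcal/mol away, inside the margin.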